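Start with the groups in `O=[N+]([O-])[C@H:7]([CH2:9][CH:8]=[CH2:1])[CH:4]=[CH2:6]>>O=[N+]([O-])/[CH:7]=[CH:4]\[CH2:6][CH2:1][CH:8]=[CH2:9]`. C7 carries the nitro group, with its positive nitrogen and negative oxygen, plus one hydrogen, and it is drawn as a stereocentre with a defined configuration. Two carbon arms leave C7. One is a vinyl group: C4, with one hydrogen, double-bonded to the methylene end C6. The other is an allyl group: the methylene C9, then C8 with one hydrogen, double-bonded to the methylene end C1. The step drawn here, read from left to right, is a Cope rearrangement.

Read along the chain, the reactant is an open-chain diene with six carbons in a row: C1, C8, C9, C7, C4, C6. There is a double bond at each end of that row and the single bond C9-C7 in its middle. The nitro group is the one substituent on these six carbons, and it stands on C7, an atom of the bond that breaks. C1-C6 forms between the two methylene ends, and C9-C7 breaks. In the same step C8-C9 rises to a double bond and C7-C4 rises to a double bond, while C1-C8 drops to a single bond and C4-C6 drops to a single bond. At the transition state the reacting atoms form a ring of six atoms, a chair. The product is an open chain with a nitro-bearing double bond: C7 keeps the nitro group and one hydrogen and is double-bonded to C4, drawn with the nitro group and C6 on the same side, and the stereocentre at C7 is gone. C6 and C1 are now linked methylene groups, and C9 is the methylene end of a double bond to C8.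

Barriers from the reactant at its lowest located minimum, in electronic energy, in the gas phase, on geometries optimised at B3LYP-D3(BJ)/def2-SVP. This step's barrier is 35.5 kcal/mol at M06-2X/def2-TZVP and 38.0 kcal/mol at ωB97M-V/def2-TZVP: it moves by +2.5 kcal/mol. Of its class 506 steps are computed alike: for them that move has a median of +2.2 kcal/mol, and eight of ten lie between +1.8 kcal/mol and +2.8 kcal/mol: this step lies inside that span. A next step of this class computed alike: its barrier at M06-2X/def2-TZVP plus the class's median, give or take 0.6 kcal/mol, is what to expect at ωB97M-V/def2-TZVP: it held in eight of ten or more of these steps. This step's own sum, 37.7 kcal/mol, misses its barrier at ωB97M-V/def2-TZVP by 0.3 kcal/mol: within the allowance.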